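Question: how does the computed barrier of the ring closure between `[O-][N+]#CBr` and `C=CC(=O)C1CC1` depend on the level of theory chosen for the energy?

Answer. Read the structures as drawn. In `Br[C:4]#[N+:2][O-:7]` the carbon C4 carries a bromine atom and is triply bonded to N2, which bears a formal positive charge; N2 is singly bonded to O7, which bears the formal negative charge. In `O=C(C1CC1)[CH:6]=[CH2:5]` the alkene carbon C6 sits next to a ketone carbonyl group, whose other side holds a cyclopropyl ring, while C5 is an unsubstituted methylene end. In the product `O=C(C1CC1)[C@H:6]1[C:4](Br)=[N:2][O:7][CH2:5]1` C4 is joined to C6 and O7 to C5. Two bonds form: C4-C6 is a new bond and O7-C5 is a new bond. C4-N2 drops to a double bond, and C6-C5 drops to a single bond. At the saddle point the reacting atoms make a ring of five atoms, and the ketone carbonyl group is s-cis to the reacting C6-C5 double bond.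

The saddle point and the minima on both sides were optimised at B3LYP-D3(BJ)/def2-SVP in the gas phase; the other two levels enter as single points on those geometries. What does each of these levels do to the barrier, and how high is the barrier at each?

The convention comes before any energy: the level is B3LYP-D3(BJ)/def2-SVP in the gas phase and the energies are given in electronic energy, unless something else is named; a barrier is counted from the separated molecules.

Now the shifts, one level at a time. In the calculation, set against B3LYP-D3(BJ)/def2-SVP, M06-2X/def2-TZVP//B3LYP-D3(BJ)/def2-SVP raises the barrier, counted from the separated molecules, by 7.8 kcal/mol, both in electronic energy in the gas phase. For the remaining level, set against B3LYP-D3(BJ)/def2-SVP, ωB97X-D/def2-SVP//B3LYP-D3(BJ)/def2-SVP raises the barrier, counted from the separated molecules, by 4.5 kcal/mol, both in electronic energy in the gas phase.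

With the shifts stated, the barriers themselves can be set side by side in that order of levels. For this addition, the barrier in electronic energy above the separated molecules in the gas phase, always with the saddle point and the minima on both sides as optimised at B3LYP-D3(BJ)/def2-SVP, comes to 3.4 kcal/mol at B3LYP-D3(BJ)/def2-SVP, 11.2 kcal/mol at M06-2X/def2-TZVP and 7.9 kcal/mol at ωB97X-D/def2-SVP.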